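Notes to self on the fragmentation `C[C@H:2]([C:3]#N)[C@H:7](N)[CH:5]=O>>C/[CH:2]=[CH:7]/N.N#[C:3][CH:5]=O`. Start from what is drawn. The reactant `C[C@H:2]([C:3]#N)[C@H:7](N)[CH:5]=O` is a short chain. C2 carries a methyl group and the cyano group, whose carbon is C3. Its neighbour C7 carries an amino group and the aldehyde carbon C5. The products are `C/[CH:2]=[CH:7]/N` and `N#[C:3][CH:5]=O`. In the second product the cyano carbon sits on the aldehyde carbon, so the cyano group has to move across. The bookkeeping: C5-C3 forms, C7-C5 breaks, C2-C3 breaks, and C7-C2 rises to a double bond. The reacting atoms C2, C3, C5 and C7 make a ring of four atoms at the transition state.

What would one say without a computer? The forecaster reasoned that the cyano group could leave C2 with its electron pair. It reasoned that the amino nitrogen on C7 would steady the positive centre left at C2. C2-C3 was therefore expected to give way before C7-C5. The forecaster pictured the cyano carbon sliding toward C5, and it thought that C7-C5 would let go only once C3 was within reach of C5. From that the forecaster concluded that the path would run in two stages through one transition state. On the energy, the forecaster argued that the bond to the cyano group should be costly to break, that the transfer across the chain should be geometrically awkward, and that charge separation would find no relief in the gas phase. The forecaster thought that the amino group and the carbonyl group would help somewhat. It reasoned that bond breaking would dominate, so the transition state was expected to be late.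

Now the calculation. Conventions once: what follows is electronic energy at B3LYP-D3(BJ)/def2-SVP in the gas phase wherever nothing else is named, with each barrier counted from the minimum at the reactant end of the path. Also, by bond order is meant the Wiberg bond order in the IAO basis, by charge the IAO charge.

On the way up, the thing to watch is how the three bonds around the cyano carbon and the aldehyde carbon stand: at 25% of the stretch of the path in which the bonds change the electronic energy at B3LYP-D3(BJ)/def2-SVP in the gas phase is 52.4 kcal/mol above the minimum at the reactant end of the path, with C5-C3 at 2.05 Å (bond order 0.19), C7-C5 at 1.58 Å (0.88), C2-C3 at 1.86 Å (0.76).

Where is the top? The calculation places it so that the transition state lies at 51% of the stretch of the path in which the bonds change. The climb to it comes out as a barrier of 75.8 kcal/mol in electronic energy above the minimum at the reactant end of the path at B3LYP-D3(BJ)/def2-SVP in the gas phase. A single-point energy on the same geometry gives a barrier of 80.0 kcal/mol in electronic energy above the minimum at the reactant end of the path at ωB97M-V/def2-TZVP//B3LYP-D3(BJ)/def2-SVP in the gas phase. For the height, the blind forecast of 49.0 kcal/mol for the barrier in electronic energy above the minimum at the reactant end of the path at B3LYP-D3(BJ)/def2-SVP in the gas phase was 26.8 kcal/mol too low.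

Which of the two breaking bonds goes when? Two markers along the path: C2-C3 reaches half of its change at 40% of the stretch of the path in which the bonds change, and C7-C5 reaches half of its change at 61% of that stretch. Concerning the sequence, the blind forecast that C2-C3 would change before C7-C5 along the path holds: along the path C2-C3 changes before C7-C5. The forecast that the path would run in two stages does not hold: the path has a single stage. As to where the top sits among the bond changes, the forecast that the transition state would be late does not hold: judged by how far the bond changes have come, the transition state is central.

Next, look near the product end, where the two fragments are separating and the cyano carbon sits on C5: at 96% of the stretch of the path in which the bonds change the electronic energy at B3LYP-D3(BJ)/def2-SVP in the gas phase is 34.9 kcal/mol above the minimum at the reactant end of the path, with C5-C3 at 1.49 Å (bond order 0.98), C7-C5 at 2.23 Å (0.12), C2-C3 at 2.40 Å (0.05).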